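At the reactant end of the path the atoms are still bonded as in the two drawn partners, and the whole change is written as `COC[N:9]=[N+:4]=[N-:5].COC(=O)O[CH:1]=[C:3](C)C>>COC[N:9]1[N:4]=[N:5][C@H:1](OC(=O)OC)[C:3]1(C)C`. The step drawn here, read from left to right, is a 1,3-dipolar cycloaddition of an azide to an alkene.

The left-hand partner holds a chain of three nitrogens. N9 carries a methoxymethyl group, N4 in the middle bears a formal positive charge, and N5 at the terminus bears a formal negative charge. The right-hand partner holds a carbon-carbon double bond, C3-C1. C1 carries one hydrogen and the oxygen of a methyl carbonate group, and C3 carries two methyl groups. N9 and C3 belong to different partners, as do N5 and C1, and the left side of the drawing shows no bond between them.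

Two bonds form, N9-C3 and N5-C1, and each joins an end of the nitrogen chain to an end of the double bond. N9 goes to the carbon with the two methyl groups, and N5 goes to the carbon with the carbonate oxygen. C3-C1 drops to a single bond, and so does N9-N4. N4 forms no new bond and stands between N9 and N5 in the new ring.

The product as drawn has a five-membered ring of three nitrogens and two carbons. In that ring C1 keeps its hydrogen and its carbonate oxygen and is a stereocentre as drawn, C3 keeps both methyl groups, and N9 keeps the methoxymethyl group.

For the numbers along the path, the level is B3LYP-D3(BJ)/def2-SVP in the gas phase, the energies are given in electronic energy and a barrier is counted from the complex of the two partners, unless something else is named; by bond order is meant the Wiberg bond order in the IAO basis.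

Where does the transition state lie? The transition state lies at 42% of the stretch of the path in which the bonds change.

How high is it? The calculation gives a 22.2 kcal/mol barrier above the complex of the two partners, in electronic energy at B3LYP-D3(BJ)/def2-SVP in the gas phase. Beside it stands a 28.1 kcal/mol barrier above the complex of the two partners, in electronic energy at ωB97M-V/def2-TZVP//B3LYP-D3(BJ)/def2-SVP in the gas phase.

How far have the two forming bonds come at that transition state? Early or late is judged here by the bond orders: on average the two forming bonds have come 34% of their way at the transition state (early under 40%, late over 60%), which makes it early; the place on the way, in per cent of the stretch, is a second measure. The path runs in one stage.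

The atoms to look at now are N9 with C3 and N5 with C1. 48% of the way along the stretch of the path in which the bonds change, the electronic energy at B3LYP-D3(BJ)/def2-SVP in the gas phase lies 21.7 kcal/mol above the complex of the two partners; N9-C3 measures 2.12 Å (bond order 0.37), N5-C1 measures 2.04 Å (0.46).

Then the same pairs, N9 with C3 and N5 with C1, come into view again. 97% of the way along that stretch, the energy lies at -10.2 kcal/mol; N9-C3 measures 1.65 Å (bond order 0.84), N5-C1 measures 1.52 Å (0.96).

The point at 97% of that stretch is not the path's end: its energy stands 10.2 kcal/mol above the minimum at the product end of the path. For the whole step the calculation finds a -20.4 kcal/mol reaction energy between the minima at the two ends of the path, in electronic energy at B3LYP-D3(BJ)/def2-SVP in the gas phase.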